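Look at `C[C:5]1([O:1]N)[O:4][CH:8]1N` the way the forecaster did, with nothing but the drawing in hand. The forecaster thought at once of a ring opening joined to a shift of an oxygen substituent from one ring carbon to the other. Let me lay out what the drawing itself tells you. C5 and C8 share a three-membered ring with O4. C5 also bears a methyl group and the aminooxy oxygen O1, and C8 bears an amino group. In the product `C[C:5](=[O:4])[CH:8](N)[O:1]N` the ring is gone. C8-O4 breaks, C5-O1 breaks, C8-O1 forms, and C5-O4 rises to a double bond. The four reacting atoms C5, O1, C8 and O4 make up a four-membered ring at the transition state.

Which bond did the forecaster picture giving way at the start? The forecaster reasoned that the ring bond at C8 would stretch, since the amino group there could support a developing positive charge on that carbon. It reasoned that O4 would then push toward C5 and expel O1, and that O1 would be caught by C8. The forecaster pictured O1 bridging the two carbons at the transition state, with its new bond to C8 expected to be long. The ring bond at C8 was expected to be stretched beyond a normal single bond but short of full separation.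

How high should the barrier be? The forecaster argued that opening the small ring and making a carbonyl group should release energy, so the transition state should not come late. The forecaster judged that breaking two bonds in a neutral molecule with no acid to help should cost real energy, and it thought O1 a poor leaving group from C5. The forecaster concluded that the barrier should lie in the range it associated with uncatalysed rearrangements of this kind. With the two partial bonds at C8 expected to be of like extent, the forecaster assumed a central transition state.

Now to the calculation, starting with geometry. Where does the migrating oxygen stand? The calculation gives C8-O1 at 2.17 Å at the transition state, and the forecast of 2.10 Å for C8-O1 came out 0.07 Å too short, which counts as a hit. And the ring bond? It starts with C8-O4 at 1.47 Å at the reactant end of the path, and the calculation then gives C8-O4 at 2.30 Å at the transition state; here the forecast of 2.02 Å for C8-O4 came out 0.28 Å too short. The bond that O1 gives up shows C5-O1 at 1.40 Å at the reactant end of the path and C5-O1 at 1.58 Å at the transition state.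

How high is the climb? A word on conventions: barriers are counted from the minimum at the reactant end of the path; unless something else is named they are given in electronic energy, in the gas phase, at ωB97M-V/def2-TZVP//B3LYP-D3(BJ)/def2-SVP. The calculation gives a barrier in electronic energy above the minimum at the reactant end of the path at ωB97M-V/def2-TZVP//B3LYP-D3(BJ)/def2-SVP in the gas phase that comes to 26.0 kcal/mol, and the blind forecast of 30.0 kcal/mol for the barrier in electronic energy above the minimum at the reactant end of the path at ωB97M-V/def2-TZVP//B3LYP-D3(BJ)/def2-SVP in the gas phase came out 4.0 kcal/mol too high. For the whole step it gives a reaction energy of -16.9 kcal/mol in electronic energy between the minima at the two ends of the path at ωB97M-V/def2-TZVP//B3LYP-D3(BJ)/def2-SVP in the gas phase.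

How far has each bond come at the top? You need one more convention: charges are IAO charges and bond orders are Wiberg bond orders in the IAO basis, at B3LYP-D3(BJ)/def2-SVP. By that measure, C8-O4 has covered 87% of the way to its product bond order at the transition state, while C8-O1 has covered 19% of the way to its product bond order. For the third bond, C5-O1 has covered 34% of the way to its product bond order. Over all of them, on average the three forming and breaking bonds stand at 47% of their change in bond order. On the position of the transition state: the blind forecast that the transition state would be central holds: the transition state is central.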